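In `Fc1cc(F)cc([C:6]2=[C:2](C(F)(F)F)[CH2:8][C:9](=[O:5])[CH2:7]2)c1>>[O+:5]#[C-:9].Fc1cc(F)cc([C:6](=[CH2:7])[C:2](C(F)(F)F)=[CH2:8])c1` two bonds have to be broken, C7-C9 and C8-C9, and no bond has to be made between atoms that are not already joined. The reactant is a ketone with a five-membered carbon ring, which runs from C6 through C2, C8, C9 and C7 back to C6. C9 is the carbonyl carbon, double-bonded to O5, and it stands opposite the double bond between C6 and C2. C7 and C8 are the two methylene carbons flanking C9: C7 is attached to C6, and C8 to C2. C6 carries a phenyl ring with two fluorine atoms, both meta to the point of attachment, and C2 carries a trifluoromethyl group. With its two ring bonds gone, C9 departs with O5 as carbon monoxide, a molecule of two atoms in which C9-O5 rises to a triple bond. The ring is open, and the four carbons left of it make up an open-chain diene: C7-C6 rises to a double bond, C2-C8 rises to a double bond, and C6-C2 drops to a single bond, with C7 and C8 now methylene ends.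

32 reactions that we have computed ourselves make up a card (a summary in numbers, counted over reactions of one class) of this reaction's class: each is, as drawn, a cheletropic loss of carbon monoxide from a cyclic ketone to a diene; they all start from a 3-cyclopentenone with a chloro, methoxycarbonyl, methyl, phenyl or trifluoromethyl group on one double-bond carbon and an aryl or hetaryl group on the other. From member to member of the card the group on the other double-bond carbon changes. All energies here are electronic, at ωB97M-V/def2-TZVP//B3LYP-D3(BJ)/def2-SVP in the gas phase, and a barrier is measured from the minimum at the reactant end of the path. 57.3 kcal/mol is the card's median barrier, and 55.0 kcal/mol to 58.1 kcal/mol holds eight of ten of its barriers. For a member left out, the estimate by the others' median lies 0.9 kcal/mol from its calculated barrier on the mean; it comes within two kcal/mol for 81% of the members. For this reaction, left out of the count, the card says 57.3 kcal/mol. Calculated, this reaction's barrier is 55.9 kcal/mol. Against the card's middle eight tenths this barrier lies inside the span. At 1.4 kcal/mol too high, the estimate's miss is larger than the card's mean error of 0.9 kcal/mol. Of the two breaking bonds the card counts, in each reaction, the shorter and the longer; at the saddle point, the shorter breaking bond (C7-C9 here) spans 2.07 Å to 2.12 Å over the card's middle eight tenths, is estimated at 2.08 Å and calculated at 2.12 Å; the longer breaking bond (C8-C9 here) spans 2.13 Å to 2.19 Å over the card's middle eight tenths, is estimated at 2.16 Å and calculated at 2.13 Å.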